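`C/[CH:8]=[N:1]/O.C[O:6][CH2:4]O`

The ring of four atoms at the saddle point runs C4, N1, C8, O6, and the step as drawn is `C/[CH:8]=[N:1]/O.C[O:6][CH2:4]O>>C[O:6][CH:8](C)[N:1](O)[CH2:4]O`. The class of this step gathers steps that start from two molecules, drawn from a public data set and recomputed at one level, in each of which, as here, a carbon-nitrogen bond forms, a carbon-oxygen bond forms, a carbon-oxygen bond breaks and a carbon-nitrogen double bond becomes a single bond. For the class it counts which bonds change and which of them share an atom, nothing else in the molecules; no member has more than 10 non-hydrogen atoms. The first molecule, `C/[CH:8]=[N:1]/O`, is acetaldehyde oxime, a neutral open-chain molecule. Its C8 carries one hydrogen and a methyl group and is double-bonded to N1, and N1 carries a hydroxyl group. The second molecule, `C[O:6][CH2:4]O`, is methoxymethanol, also neutral and open-chain. Its C4 is a methylene carbon carrying a hydroxyl group and O6, and O6 carries a methyl group. Each molecule brings one side of the ring: C8-N1 from the oxime and C4-O6 from methoxymethanol. C4-O6 breaks, and C8-N1 drops to a single bond. On the other two sides, C4-N1 forms and O6-C8 forms. In the product, `C[O:6][CH:8](C)[N:1](O)[CH2:4]O`, C8 bears the methoxy group beside its methyl group and hydrogen, which gives it four different substituents. N1 now bears a hydroxymethyl group beside its own hydroxyl group, and it is singly bonded to all three of its neighbours. One level throughout, B3LYP-D3(BJ)/def2-SVP, geometries and harmonic frequencies included; 298.15 K, ideal gases at 1 atm each; in this class two molecules meet at the saddle point; each barrier is taken from the separated molecules. Three terms lead from the electronic barrier to the free energy of activation: zero-point energy, thermal enthalpy, and minus the temperature times the entropy, each as a change. This step has an electronic barrier of 68.5 kcal/mol; in free energy it stands at 79.3 kcal/mol: a correction of +10.8 kcal/mol. By itself the entropy term is +11.9 kcal/mol: two molecules that moved freely are one unit at the saddle point, and that motion is now vibration. In the 65 steps counted for this class the median correction is +12.3 kcal/mol, four in five from +10.7 kcal/mol to +14.0 kcal/mol; this step's correction lies inside that range. With 12.3 kcal/mol added, the electronic barrier met the barrier in free energy within 1.7 kcal/mol in at least four of five counted steps; the same serves for a further step of the class. Applied here the rule yields 80.8 kcal/mol, the calculation 79.3 kcal/mol; that leaves 1.5 kcal/mol, which is inside the margin.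

How often such an estimate holds was counted on some computed cases of the class; for further cases it may hold less often.

This step's electronic barrier is better taken from ωB97M-V/def2-TZVP, which on the same geometries gives 75.9 kcal/mol.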